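Here is the board, and the first thing a forecaster would notice is that the two reactants carry opposite charges: `CC[S-:5].C[S+:7](C)[CH2:1]C1CC1>>CC[S:5][CH2:1]C1CC1.C[S:7]C`.

The step drawn here, read from left to right, is a bimolecular nucleophilic substitution at an onium salt by an anion.

Partner A is `CC[S-:5]`, which bears S5, and partner B is `C[S+:7](C)[CH2:1]C1CC1`, which bears C1 and S7.

Let us read the drawing slowly before anyone reaches for a number. On the left, S5 carries the negative charge and an ethyl group. S7 carries the positive charge, two methyl groups and the methylene carbon C1. That carbon bears a cyclopropyl ring, a ring of three carbons, and the ring looks the same on both sides of the arrow. Reading the two sides against each other, S5-C1 forms and C1-S7 breaks. On the right both molecules are neutral, and S7 leaves with its two methyl groups as dimethyl sulfide.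

Now we follow the forecaster, who had only this drawing and the conditions. The forecaster pictured S5 coming in at C1 from the back side while S7 departed. It reasoned that the step would neutralize the charges, and it expected the step to run strongly downhill. The forecaster assumed that the acetonitrile continuum would screen the attraction between the ions, and it expected a positive barrier to remain above the separated molecules. The carbon under attack is primary, and the forecaster judged that the compact ring would neither hinder the approach much nor help the transition state strongly. It thought the ring would behave roughly like an ethyl group. The forecaster argued that the departing sulfur would be an excellent leaving group, and it thought the soft sulfur anion well matched to a soft carbon. From these points the forecaster concluded with one figure for the barrier. It reasoned that a strongly downhill step should have an early transition state. The forecaster pictured C1-S7 stretched beyond its normal length, and it pictured S5-C1 as still long, the longer of the two. It then wrote down a distance for each bond.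

We turn to the calculation, and we begin with the saddle point itself. The structure is a true saddle, with a single imaginary frequency of 388i cm-1. Along the path the bonds change in one stage. Of the stretching of the two forming and breaking bonds in the imaginary mode, S5-C1 makes up 44%. Of the stretching of the two forming and breaking bonds in the imaginary mode, C1-S7 makes up 56%.

Next we take the ruler to the bond that breaks. The optimised structures give a C1-S7 distance of 1.84 Å at the reactant end of the path and a C1-S7 distance of 2.33 Å at the transition state. The forecast of 2.25 Å for C1-S7 is 0.08 Å shorter than the calculated value and counts as a hit.

Then we measure the bond that forms. On this side we have an S5-C1 distance of 1.84 Å at the product end of the path as the goal, and the saddle point has an S5-C1 distance of 2.77 Å at the transition state. The forecast of 2.45 Å for S5-C1 is 0.32 Å shorter than the calculated value.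

Now we put the ruler aside. The bond orders are of Wiberg's kind, in the IAO basis, at B3LYP-D3(BJ)/ma-def2-SVP (with p functions on hydrogen). In these terms the saddle point carries S5-C1 with a bond order of 0.31 at the transition state and C1-S7 with a bond order of 0.48. S5-C1 stands at 30% of its change in bond order. C1-S7 stands at 49% of its change in bond order. On average the two forming and breaking bonds stand at 39% of their change in bond order. The blind forecast that the transition state would be early holds: the saddle point is early.

The energies are what remain on our list, so we fix the convention for them. Unless something else is named, an energy here is an electronic energy at ωB97M-V/def2-TZVP on geometries from B3LYP-D3(BJ)/ma-def2-SVP (with p functions on hydrogen) in a conductor-like polarizable continuum model of acetonitrile and a barrier is counted from the separated molecules; the geometries were optimised in that medium too.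

What do the frontier orbitals of the two partners look like? The gap from the HOMO of partner B to the LUMO of partner A at B3LYP-D3(BJ)/ma-def2-SVP (with p functions on hydrogen), 9.0 eV, is larger than the gap from the HOMO of partner A to the LUMO of partner B at B3LYP-D3(BJ)/ma-def2-SVP (with p functions on hydrogen), 4.6 eV.

For the step as a whole, we write down a reaction energy of -31.0 kcal/mol between the separate, relaxed molecules of the two sides, in electronic energy at ωB97M-V/def2-TZVP//B3LYP-D3(BJ)/ma-def2-SVP (with p functions on hydrogen) in a conductor-like polarizable continuum model of acetonitrile.

Now we pull the saddle point apart into its two partners and ask what each one pays. The electronic distortion energy of partner B at B3LYP-D3(BJ)/ma-def2-SVP (with p functions on hydrogen) in a conductor-like polarizable continuum model of acetonitrile, 17.7 kcal/mol, is larger than that of partner A, 0.1 kcal/mol. The 0.1 kcal/mol of electronic energy to distort partner A, the 17.7 kcal/mol of electronic energy to distort partner B and the electronic interaction energy of -10.1 kcal/mol between them add up to the barrier of 7.7 kcal/mol in electronic energy above the separated molecules at B3LYP-D3(BJ)/ma-def2-SVP (with p functions on hydrogen) in a conductor-like polarizable continuum model of acetonitrile.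

One entry is left on the board, the height of the climb. Here the calculation has a barrier of 13.4 kcal/mol above the separated molecules, in electronic energy at ωB97M-V/def2-TZVP//B3LYP-D3(BJ)/ma-def2-SVP (with p functions on hydrogen) in a conductor-like polarizable continuum model of acetonitrile. The blind forecast of 13.0 kcal/mol for the barrier in electronic energy above the separated molecules at ωB97M-V/def2-TZVP//B3LYP-D3(BJ)/ma-def2-SVP (with p functions on hydrogen) in a conductor-like polarizable continuum model of acetonitrile lies 0.4 kcal/mol under the calculated value and counts as a hit.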